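`O=[C:3]=[N:2][CH:8](O)O`

C3-H8 forms and C8-H8 breaks in this step: `O=[C:3]=[N:2][CH:8](O)O>>O=[CH:3][N:2]=[C:8](O)O`. By its class are meant the steps of two public data sets, computed anew, that share its pattern of bonds formed, broken and changed in order between the same elements.

The reactant is one open-chain molecule and the product is another with the same atoms, so nothing comes in from outside and nothing leaves. Read the reactant from its left end. A terminal oxygen is double-bonded to C3, and C3 is double-bonded to N2: this is an isocyanate group, with C3 between its two double bonds. C3 carries no hydrogen and no other substituent. N2 has no hydrogen either, and its one further neighbour is C8. C8 is a saturated carbon with four single bonds: to N2, to H8 and to two hydroxyl groups. H8 is the one hydrogen on carbon anywhere in the molecule. The other two hydrogens sit on the hydroxyl oxygens, and neither of those oxygen-hydrogen bonds changes in this step. No charges are drawn on either side.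

C3 and C8 are both neighbours of N2 and are not bonded to each other as drawn on either side, so H8 passes from one carbon to the other across N2. At the saddle point C3, N2, C8 and H8 form a ring of four atoms. As H8 changes carbons, C8-N2 rises to a double bond and N2-C3 drops to a single bond. What is new in the product: C3 now bears the former H8 and its oxygen as a formyl group on N2, and C8 now bears its two hydroxyl groups and a double bond to N2, with no hydrogen on it.

The geometries come from B3LYP-D3(BJ)/def2-SVP; the barriers, electronic energies in the gas phase, count from the minimum at the reactant end of the path. 56.1 kcal/mol at B3LYP/def2-SVP, 55.7 kcal/mol at B3LYP-D3(BJ)/def2-SVP: this step's barrier moves by -0.4 kcal/mol between the two. The class's own record, 44 steps computed alike: a median move of -0.2 kcal/mol, eight of ten from -0.9 kcal/mol to 0.0 kcal/mol: this step lies inside that span. The class's median move, -0.2 kcal/mol, is small: what counts on a next step of this class computed alike is the allowance: the barrier at B3LYP/def2-SVP with the median added came within 0.7 kcal/mol of the barrier at B3LYP-D3(BJ)/def2-SVP in eight of ten or more of these steps. This step's own sum, 55.9 kcal/mol, misses its barrier at B3LYP-D3(BJ)/def2-SVP by 0.2 kcal/mol: within the allowance; with nothing added the two barriers lie 0.4 kcal/mol apart; this step is one of the 44 steps counted.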